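In `CC(C)(C)[c:7]1[n:6][n:3][cH:2][n:9][n:5]1`, C7 carries a tert-butyl group and C2 carries a hydrogen. Each of these two carbons sits between two ring nitrogens: N5 and N6 at C7, N3 and N9 at C2. The ring has six members, and four of them are nitrogen. In `CO[C:10]#[CH:11]`, C10 carries the methoxy group and C11 carries a hydrogen. Drawn whole, the step is `CC(C)(C)[c:7]1[n:6][n:3][cH:2][n:9][n:5]1.CO[C:10]#[CH:11]>>CO[C:10]1=[CH:11][C@:7]2(C(C)(C)C)[N:6]=[N:3][C@H:2]1[N:9]=[N:5]2`. As drawn, from left to right, this step is a Diels-Alder reaction of an azine with an alkyne. Two bonds form, C7-C11 and C2-C10, and N5-N9 and N6-N3 each rise to a double bond, while C10-C11 drops from a triple to a double bond.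

From the structures alone, a forecaster would expect a good pairing: the four nitrogens should make the ring electron-poor, and the oxygen on C10 should raise the frontier orbital of the alkyne. The forecaster reasoned that the tert-butyl group on C7 would push the barrier up. It thought that an alkyne would be a poorer partner than the matching alkene. The forecaster judged that a bridged product with two nitrogen-nitrogen double bonds would give back less energy than an ordinary six-membered ring closure. It expected the step to stay downhill all the same, since a triple bond and the diene of the ring would be traded for new single bonds.

So how high is the climb? What follows is electronic energy at ωB97M-V/def2-TZVP on geometries from B3LYP-D3(BJ)/def2-SVP in the gas phase, with each barrier counted from the separated molecules, wherever nothing else is named. The calculation gives a barrier of 17.7 kcal/mol above the separated molecules, in electronic energy at ωB97M-V/def2-TZVP//B3LYP-D3(BJ)/def2-SVP in the gas phase. On the climb itself, the blind forecast of 14.0 kcal/mol for the barrier in electronic energy above the separated molecules at ωB97M-V/def2-TZVP//B3LYP-D3(BJ)/def2-SVP in the gas phase lies 3.7 kcal/mol under the calculated value.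

The same saddle point can also be priced in other ways. Level after level on the same structures (the saddle point and the minima on both sides, from B3LYP-D3(BJ)/def2-SVP), the barrier in electronic energy above the separated molecules in the gas phase reads 13.1 kcal/mol at B3LYP-D3(BJ)/def2-SVP, 11.2 kcal/mol at B3LYP-D3(BJ)/6-31G(d), 16.5 kcal/mol at B3LYP-D3(BJ)/def2-TZVP, 16.3 kcal/mol at M06-2X/6-311+G(d,p) and 17.7 kcal/mol at ωB97M-V/def2-TZVP. Each of these can be held against the level that built the geometries. Set against B3LYP-D3(BJ)/def2-SVP, B3LYP-D3(BJ)/6-31G(d)//B3LYP-D3(BJ)/def2-SVP lowers the barrier, counted from the separated molecules, by 1.9 kcal/mol; both barriers are in electronic energy in the gas phase. Next, set against B3LYP-D3(BJ)/def2-SVP, B3LYP-D3(BJ)/def2-TZVP//B3LYP-D3(BJ)/def2-SVP raises the barrier, counted from the separated molecules, by 3.4 kcal/mol; both barriers are in electronic energy in the gas phase. Then, set against B3LYP-D3(BJ)/def2-SVP, M06-2X/6-311+G(d,p)//B3LYP-D3(BJ)/def2-SVP raises the barrier, counted from the separated molecules, by 3.2 kcal/mol; both barriers are in electronic energy in the gas phase.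

That leaves the question of where the step leads. The path shows a reaction energy that comes to -39.0 kcal/mol between the minima at the two ends of the path, in electronic energy at ωB97M-V/def2-TZVP//B3LYP-D3(BJ)/def2-SVP in the gas phase. A second calculation gives a reaction energy that comes to -36.5 kcal/mol between the minima at the two ends of the path, in electronic energy at B3LYP-D3(BJ)/def2-SVP in the gas phase. The separated partners have a reaction energy that comes to -49.6 kcal/mol between the separate, relaxed molecules of the two sides, in electronic energy at ωB97M-V/def2-TZVP//B3LYP-D3(BJ)/def2-SVP in the gas phase. The blind forecast of -26.0 kcal/mol for the reaction energy in electronic energy between the separate, relaxed molecules of the two sides at ωB97M-V/def2-TZVP//B3LYP-D3(BJ)/def2-SVP in the gas phase lies 23.6 kcal/mol over the calculated value.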